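`COC(=O)O[C:5]1=[C:4](C(=O)OC)[C@H:8]2CC[C@@H:1]1[C:6]2=[O:7]`

As drawn, the ketone carbon C6 bridges C1 and C8 and carries O7. A double bond joins C4 and C5. C4 bears the methyl ester group and C5 bears the oxygen of a methyl carbonate group. C8 stands next to C4, C1 stands next to C5, and two methylene groups link C1 and C8 on the far side of the ring. The step reads `COC(=O)O[C:5]1=[C:4](C(=O)OC)[C@H:8]2CC[C@@H:1]1[C:6]2=[O:7]>>COC(=O)O[C:5]1=[CH:1]CC[CH:8]=[C:4]1C(=O)OC.[C-:6]#[O+:7]`. As drawn, from left to right, this step is a cheletropic loss of carbon monoxide from a cyclic ketone to a diene.

Two bonds break, C1-C6 and C8-C6, and C6 leaves with O7 as carbon monoxide, in which C6-O7 rises to a triple bond. In the ring, C8-C4 and C5-C1 each rise to a double bond, and C4-C5 drops to a single bond.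

The forecaster reasoned that the alkene already present should assist the electronic reorganisation. The forecaster expected a barrier below that of an unassisted fragmentation. The forecaster judged that the step should be clearly downhill in electronic energy despite the two fragments. It reasoned that relief at the one-carbon bridge, the triple bond of carbon monoxide and the new conjugated diene should drive that result.

For the energies that follow, the level is ωB97M-V/def2-TZVP//B3LYP-D3(BJ)/def2-SVP in the gas phase and the energies are given in electronic energy, unless something else is named; a barrier is counted from the reactant at its lowest located minimum. The calculation gives a barrier of 36.9 kcal/mol in electronic energy above the reactant at its lowest located minimum at ωB97M-V/def2-TZVP//B3LYP-D3(BJ)/def2-SVP in the gas phase. The blind forecast of 27.0 kcal/mol for the barrier in electronic energy above the reactant at its lowest located minimum at ωB97M-V/def2-TZVP//B3LYP-D3(BJ)/def2-SVP in the gas phase was 9.9 kcal/mol too low.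

That figure is one of several for the same saddle point, and the kinds of energy can be taken in turn. Zero-point energy is the vibrational energy that a molecule keeps even in its lowest vibrational state. With this term included, the climb stands as a barrier of 34.2 kcal/mol in electronic energy with zero-point energy above the reactant at its lowest located minimum at ωB97M-V/def2-TZVP//B3LYP-D3(BJ)/def2-SVP in the gas phase. Enthalpy comes next, with a barrier of 34.7 kcal/mol in enthalpy above the reactant at its lowest located minimum at ωB97M-V/def2-TZVP//B3LYP-D3(BJ)/def2-SVP in the gas phase. The harmonic treatment yields a barrier of 33.6 kcal/mol in free energy (harmonic, 1 atm) above the reactant at its lowest located minimum at ωB97M-V/def2-TZVP//B3LYP-D3(BJ)/def2-SVP in the gas phase. Changing the standard state gives a barrier of 33.6 kcal/mol in free energy (harmonic, 1 M) above the reactant at its lowest located minimum at ωB97M-V/def2-TZVP//B3LYP-D3(BJ)/def2-SVP in the gas phase. The treatment of low modes brings a barrier of 33.8 kcal/mol in free energy (low modes after Grimme, 1 atm) above the reactant at its lowest located minimum at ωB97M-V/def2-TZVP//B3LYP-D3(BJ)/def2-SVP in the gas phase. At the other standard state, the climb appears as a barrier of 33.8 kcal/mol in free energy (low modes after Grimme, 1 M) above the reactant at its lowest located minimum at ωB97M-V/def2-TZVP//B3LYP-D3(BJ)/def2-SVP in the gas phase.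

The count can also begin elsewhere. The minimum at the reactant end of the path is a starting point of its own, and from it the climb is a barrier of 35.9 kcal/mol in electronic energy above the minimum at the reactant end of the path at ωB97M-V/def2-TZVP//B3LYP-D3(BJ)/def2-SVP in the gas phase.

Where does the step lead? The path ends with a reaction energy of 4.7 kcal/mol in electronic energy between the minima at the two ends of the path at ωB97M-V/def2-TZVP//B3LYP-D3(BJ)/def2-SVP in the gas phase. The same path also carries a reaction energy of 7.0 kcal/mol in electronic energy between the minima at the two ends of the path at B3LYP-D3(BJ)/def2-SVP in the gas phase. The products show a reaction energy of 7.9 kcal/mol in electronic energy between the separate, relaxed molecules of the two sides at ωB97M-V/def2-TZVP//B3LYP-D3(BJ)/def2-SVP in the gas phase. The blind forecast of -18.0 kcal/mol for the reaction energy in electronic energy between the separate, relaxed molecules of the two sides at ωB97M-V/def2-TZVP//B3LYP-D3(BJ)/def2-SVP in the gas phase was 25.9 kcal/mol too low.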